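The forecaster could see the drawn structures, the bonds that change, the level and the medium, and it could see no number from the calculation. The step as drawn is `CC(=O)OC[C@H]1[C@H](C)[C@@H:4]2[CH:9]=[N:5][C@@:1]1(C)[N:6]=[N:7]2>>CC(=O)OC[C@H]1[C@H](C)[CH:4]=[CH:9][N:5]=[C:1]1C.[N:7]#[N:6]`. The step drawn here, read from left to right, is a retro-Diels-Alder loss of dinitrogen from the bicyclic adduct of an azine and an alkene.

Start with the drawing. C1 and C4 are joined by three bridges of two atoms each: N6 and N7 in the azo bridge, N5 and C9 in the imine bridge, and two saturated ring carbons. C1 carries a methyl group and C4 a hydrogen. One saturated ring carbon carries a methyl group, and the other carries the side chain with the ester group. The bonds C1-N6 and N7-C4 break, and N6 and N7 leave as dinitrogen. C1-N5 rises to a double bond, C4-C9 rises to a double bond, and C9-N5 drops to a single bond. The product keeps a ring of six atoms.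

The forecaster reasoned that the main cost would be stretching the two carbon-nitrogen bonds. It expected the growing conjugation to start paying that cost back. The forecaster judged that this help from the imine would put the barrier under that of a saturated bicyclic azo compound.

The forecaster reasoned that radical or cationic character would be better stabilised at the quaternary C1. It concluded that C1-N6 should be further along in breaking. The forecaster thought that the character emerging at C4 would spread only into the forming C4-C9 double bond, and it inferred that N7-C4 would lag.

The forecaster pictured both bonds stretched and the bond between N6 and N7 partway toward triple. It argued that the exothermic drive would keep the transition state from being late. The forecaster concluded that the transition state would be central.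

The height of the climb comes next. Energies are given in electronic energy at ωB97X-D/def2-TZVP//B3LYP-D3(BJ)/def2-SVP in the gas phase, unless something else is named, and a barrier is counted from the minimum at the reactant end of the path. The barrier in electronic energy above the minimum at the reactant end of the path in the gas phase, always with the saddle point and the minima on both sides as optimised at B3LYP-D3(BJ)/def2-SVP, comes to 7.3 kcal/mol at B3LYP-D3(BJ)/def2-SVP, 7.1 kcal/mol at B3LYP-D3(BJ)/6-31G(d), 10.2 kcal/mol at M06-2X/6-31G(d), 9.4 kcal/mol at M06-2X/def2-TZVP and 11.0 kcal/mol at ωB97X-D/def2-TZVP. The blind forecast of 28.0 kcal/mol for the barrier in electronic energy above the minimum at the reactant end of the path at ωB97X-D/def2-TZVP//B3LYP-D3(BJ)/def2-SVP in the gas phase lies 17.0 kcal/mol over the calculated value. Across the whole step, the calculation has a -34.0 kcal/mol reaction energy in electronic energy between the minima at the two ends of the path at ωB97X-D/def2-TZVP//B3LYP-D3(BJ)/def2-SVP in the gas phase.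

Now the geometry at the two bridgeheads. At C1, the optimised structures show C1-N6 at 1.52 Å at the reactant end of the path and C1-N6 at 1.83 Å at the transition state. The forecast of 2.20 Å for C1-N6 is 0.37 Å longer than the calculated value. The bond at C4 comes out with N7-C4 at 1.51 Å at the reactant end of the path and N7-C4 at 1.83 Å at the transition state. The forecast of 1.92 Å for N7-C4 is 0.09 Å longer than the calculated value and counts as a hit.

How far has each bond come? By bond order is meant the Wiberg bond order in the IAO basis, by charge the IAO charge, at B3LYP-D3(BJ)/def2-SVP. The structure on the pass has a C1-N6 bond order of 0.56 at the transition state and an N7-C4 bond order of 0.58. In the ring the calculation has a C1-N5 bond order of 1.25, a C4-C9 bond order of 1.24 and a C9-N5 bond order of 1.58. The departing pair of nitrogens has an N6-N7 bond order of 2.33. The path runs in one stage, and the transition state has a single imaginary frequency of 495i cm-1. C1-N6 and N7-C4 are about equally far along at the transition state, with a synchronicity of 0.99 at the transition state. On average the two breaking bonds stand at 39% of their change in bond order at the transition state. The blind forecast that the transition state would be central does not hold: this is an early transition state.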